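How far along its path does the saddle point of this step lie, and where does that place the step among others of its class?

At the reactant end of the path, every bond is still as drawn on the left of this reaction: `O=[N+]([O-])c1cccc([C:10]2=[CH:7][C@@H:3]3[CH:11]=[CH:2][C@H:8]2[CH2:4][CH2:6]3)c1>>O=[N+]([O-])c1cccc(-[c:10]2[cH:7][cH:3][cH:11][cH:2][cH:8]2)c1.[CH2:4]=[CH2:6]`. The step drawn here, read from left to right, is a retro-Diels-Alder loss of an alkene from a bicyclooctadiene to an arene.

The reactant is a bicyclic hydrocarbon core with one aryl substituent. Its two bridgehead carbons are C3 and C8, and each carries one hydrogen. Three bridges join them. One runs through C7 and C10 and holds the double bond C7-C10. Another runs through C11 and C2 and holds the double bond C2-C11. The remaining bridge runs through C6 and C4 and is saturated, with C6 and C4 both methylene carbons. Any two of the bridges close a six-membered ring.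

C10 bears the aryl group, a benzene ring with a nitro group meta to the link. C7, C11 and C2 each bear one hydrogen. C10 is bonded directly to the bridgehead C8, so the aryl group stands one carbon away from C8. C7 lies between C10 and the other bridgehead, C3, so the aryl group stands two carbons away from C3. The methylene carbons C4 and C6 carry hydrogens alone. The formal charges of the nitro group are the only ones in the drawing, and they are the same on both sides.

Two bonds break, C3-C6 and C8-C4, and these are the two bonds that tie the saturated bridge to the bridgeheads. No new bond forms between atoms that were apart. C4-C6 rises to a double bond, and the two methylene carbons leave as ethene, `C=C`. The six carbons C10, C7, C3, C11, C2 and C8 already form a ring, and that ring becomes the new arene ring of `O=[N+]([O-])c1cccc(-[c:10]2[cH:7][cH:3][cH:11][cH:2][cH:8]2)c1`. Within it, C3-C7, C3-C11, C10-C8 and C8-C2 gain double-bond character, while C7-C10 and C2-C11 drop from double bonds to bonds of the arene ring. C3 and C8 keep their hydrogens, and the two stereocentres of the drawn reactant are gone in the product. C10 still carries the nitro-substituted ring, now as one arene joined to another.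

Counted from the minimum at the reactant end of the path, the energies are electronic, at B3LYP-D3(BJ)/def2-SVP in the gas phase; how far a bond has come is measured by the share made of its change in Wiberg bond order from end to end of the path. 29.3 kcal/mol is the barrier, -6.4 kcal/mol the reaction energy. At the saddle point C3-C6 measures 2.12 Å (bond order 0.46) and C8-C4 measures 2.09 Å (bond order 0.49). The 43 steps of its class, computed alike, have a median of 50% for how far the two breaking bonds have come at the saddle point, and eight of ten lie between 49% and 50%; here it is 50% on the mean: this step lies at the upper edge of that span. Halved at the median of their reaction energies, -10.3 kcal/mol, these steps show a median of 49% at the saddle points of the more downhill half and of 50% in the other half: in this class the two halves do not part clearly; this step is of the less downhill half. Three classes, computed alike and ordered by their median reaction energies, each with that median and, behind it, the median of how far the bonds have come at its saddle points: a 1,3-dipolar cycloaddition of an azimine to an alkyne, 158 steps: -51.5 kcal/mol, 30%; this step's class, 43 steps: -10.3 kcal/mol, 50%; a retro-Diels-Alder loss of an alkyne from a 7-oxanorbornadiene to a furan, 90 steps: +11.2 kcal/mol, 60%.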